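Here is the hydrogen member on the board: `C[NH:2]/[CH:3]=[C:6](/N)[C:9]#N>>C[NH:2][C:9]#N.N[C:6]#[CH:3]`. We read C3 to begin with. It carries the methylamino nitrogen N2 and one hydrogen, and a double bond joins it to C6. C6 carries an amino group and the cyano carbon C9. The amino member is `C[NH:2]/[C:3](N)=[C:6](/N)[C:9]#N`, and it differs at one place: C3 bears an amino group where the hydrogen member bears its hydrogen. The new group sits directly on a reacting atom, the carbon that parts from N2.

The drawing tells us the rest. N2-C9 forms, C6-C9 breaks and N2-C3 breaks, with the reacting atoms in a ring of four atoms at the transition state. One fragment is `CNC#N` in both members. The other is `C#CN` from the hydrogen member and `NC#CN` from the amino member.

What should the extra nitrogen do? The forecaster reasoned from the structures alone that two nitrogens on C3 would push electron density across the double bond toward the cyano group. It expected this push-pull conjugation to stabilize the amino reactant and to be largely lost on the way to the products. The forecaster thought the hydrogen member would start less stabilized and would lose less of this on the way. The forecaster argued that the amino group on C3 might also help C3 carry partial positive charge as N2 departs, but it judged that effect the smaller one. The forecaster concluded that the hydrogen member would have the lower barrier, and it guessed a size for the gap between the two.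

The level is ωB97M-V/def2-TZVP//B3LYP-D3(BJ)/def2-SVP in the gas phase and the energies are given in electronic energy, unless something else is named; a barrier is counted from the minimum at the reactant end of the path. The blind forecast that the hydrogen member would have the lower barrier does not hold: the barrier in electronic energy above the minimum at the reactant end of the path at ωB97M-V/def2-TZVP//B3LYP-D3(BJ)/def2-SVP in the gas phase for the amino member, 83.9 kcal/mol, is lower than that for the hydrogen member, 92.3 kcal/mol. For the size of the separation, the blind forecast of 3.0 kcal/mol for the gap by which the hydrogen member would lie below the other, both barriers taken in electronic energy above the minimum at the reactant end of the path at ωB97M-V/def2-TZVP//B3LYP-D3(BJ)/def2-SVP in the gas phase, came out 11.4 kcal/mol too large. From one member to the other, the barrier in electronic energy above the minimum at the reactant end of the path at ωB97M-V/def2-TZVP//B3LYP-D3(BJ)/def2-SVP in the gas phase of the amino member lies 8.4 kcal/mol below that of the hydrogen member.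

Now we look at the two transition states bond by bond. By bond order is meant the Wiberg bond order in the IAO basis, at B3LYP-D3(BJ)/def2-SVP. We begin at the changed atom, with the breaking bond N2-C3: the two members are about the same in the N2-C3 distance and the share of its change in bond order that N2-C3 has made, all at the transition state. Moving to the forming bond N2-C9, N2-C9 at the transition state of the amino member, 1.50 Å, is longer than that bond at the transition state of the hydrogen member, 1.46 Å, and the share of its change in bond order that N2-C9 has made at the transition state of the hydrogen member, 75%, is larger than that at the transition state of the amino member, 67%. Then comes C6-C9, the bond to the cyano carbon: C6-C9 at the transition state of the amino member, 1.53 Å, is shorter than that bond at the transition state of the hydrogen member, 1.63 Å, and the share of its change in bond order that C6-C9 has made at the transition state of the hydrogen member, 37%, is larger than that at the transition state of the amino member, 22%.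

We also set the bonds of each structure against one another. At the transition state of the hydrogen member, C6-C9 is less advanced than N2-C9, and at the transition state of the hydrogen member, C6-C9 is less advanced than N2-C3. At the transition state of the amino member, N2-C9 is further along than C6-C9, and at the transition state of the amino member, C6-C9 is less advanced than N2-C3. At the product end of the path, the reaction energy in electronic energy between the minima at the two ends of the path at ωB97M-V/def2-TZVP//B3LYP-D3(BJ)/def2-SVP in the gas phase for the hydrogen member, 38.2 kcal/mol, is lower than that for the amino member, 47.7 kcal/mol.

Does the barrier go along with the C6-C9 distance at the transition state?

In this pair the lower barrier in electronic energy above the minimum at the reactant end of the path at ωB97M-V/def2-TZVP//B3LYP-D3(BJ)/def2-SVP in the gas phase goes with the shorter C6-C9 distance at the transition state.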